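Question: when the four-membered ring of `C[C@H]1CCO1` falls apart into `CC=O` and `C=C`, what does the transition state look like and what does the step cost?

The forecaster could see the drawn structures, the list of bonds that change, and the level and medium for which an answer was wanted. It could see no computed length, no bond order and no energy. The structures themselves say the following. In `C[C@@H:8]1[O:2][CH2:3][CH2:7]1` the ring is made of C8, O2, C3 and C7, and C8 carries the methyl group. Two ring bonds are given up: C8-C7 breaks and C3-O2 breaks. The two ring bonds that remain end up inside the products. C8-O2 rises to a double bond in the aldehyde, and C7-C3 rises to a double bond in the alkene. The whole change reads `C[C@@H:8]1[O:2][CH2:3][CH2:7]1>>C[CH:8]=[O:2].[CH2:3]=[CH2:7]`.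

From this the forecaster reasoned toward the two lengths. It reasoned that a ring of this kind cannot come apart along a smoothly symmetric path, so one of the breaking bonds should be stretched further than the other at the saddle point. The forecaster argued that stretching C8-C7 would put radical character on C8, where the methyl group and the lone pairs of the ring oxygen could stabilise it. Stretching C3-O2 would, in the forecaster's view, leave electron deficiency on a primary carbon and on oxygen with no such help. The forecaster concluded that C8-C7 should be the long bond, and that C3-O2 should be clearly stretched but not yet broken.

For the barrier, the forecaster reasoned that two strong single bonds would have to be given up with only partial repayment from the two developing double bonds and from the opening of the small ring. It thought that the methyl group would bring the barrier down only slightly through its effect at C8. On the position of the saddle point, the forecaster judged that an energy-consuming reaction with a partly intact ring at the top should have a transition state midway between reactant and products.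

Now the calculation, beginning with geometry. The reacting atoms form a ring of four atoms at the saddle point. At the start, the optimised ring has a C8-C7 distance of 1.54 Å at the reactant end of the path and a C3-O2 distance of 1.43 Å. At the top of the path the carbon-carbon bond shows a C8-C7 distance of 2.02 Å at the transition state. The forecast of 2.25 Å for C8-C7 is 0.23 Å longer than the calculated value. The carbon-oxygen bond there shows a C3-O2 distance of 1.99 Å. For this bond, the forecast of 1.95 Å for C3-O2 is 0.04 Å shorter than the calculated value and counts as a hit.

The next question is how far the bonding has changed. A word on terms: by bond order is meant the Wiberg bond order in the IAO basis, by charge the IAO charge, at B3LYP-D3(BJ)/def2-SVP. The two ring bonds that stay show a bond order of 1.30 for C7-C3 at the transition state and a bond order of 1.32 for C8-O2. Of the two that are given up, the bond order of C8-C7 at the transition state, 0.43, and that of C3-O2, 0.39, are about the same. In terms of progress, the two breaking bonds have made 58% of their change in bond order on average at the transition state. Where the saddle point lies on the way: the blind forecast that the transition state would be central holds: the transition state is central.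

Last comes the cost. The convention for energies is this: unless something else is named, an energy here is an electronic energy at M06-2X/def2-TZVP on geometries from B3LYP-D3(BJ)/def2-SVP in the gas phase, and a barrier is counted from the minimum at the reactant end of the path. From end to end, the step has a 6.8 kcal/mol reaction energy in electronic energy between the minima at the two ends of the path at M06-2X/def2-TZVP//B3LYP-D3(BJ)/def2-SVP in the gas phase. Getting over the top requires a 67.7 kcal/mol barrier in electronic energy above the minimum at the reactant end of the path at M06-2X/def2-TZVP//B3LYP-D3(BJ)/def2-SVP in the gas phase. Against that figure, the blind forecast of 62.0 kcal/mol for the barrier in electronic energy above the minimum at the reactant end of the path at M06-2X/def2-TZVP//B3LYP-D3(BJ)/def2-SVP in the gas phase lies 5.7 kcal/mol under the calculated value.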